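Look at the groups on the reacting atoms in `N[C:5](O)=[O:2].C/[CH:3]=[CH:6]/C>>C[C@@H:3]1[C@:5](N)(O)[O:2][C@H:6]1C`: C5 bears an amino group and a hydroxyl group beside its double bond to O2, and C3 and C6 each bear one methyl group and one hydrogen. Sorted by what happens to the bonds, this step stands with steps that start from two molecules, from a public data set, recomputed alike, in which likewise a carbon-carbon bond forms, a carbon-oxygen bond forms, a carbon-carbon double bond becomes a single bond and a carbon-oxygen double bond becomes a single bond. Membership goes by the changing bonds and by which of them share an atom, not by what else the molecules bear; the largest member has 10 non-hydrogen atoms.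

What are the two molecules, then? The one that holds C5 is carbamic acid, where C5 has three neighbours and O2 has one. The other is an alkene of four carbons, and you can read off the drawing that its two methyl groups stand trans across the double bond between C3 and C6. Which bonds change? Two bonds form: C3-C5 forms between an alkene carbon and the acid carbon, and C6-O2 forms between the other alkene carbon and the doubly bound oxygen of the acid. C6-C3 drops to a single bond, and C5-O2 drops to a single bond. And at the saddle point? There the reacting atoms form a ring of four atoms. What is new in the product? It is an oxetane, with a new four-membered ring of O2 and three carbons. C5 is now a ring carbon bearing both the amino group and the hydroxyl group, and O2 is now an ether oxygen between C5 and C6.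

Counted from the separated molecules: electronic energies, gas phase, geometries from B3LYP-D3(BJ)/def2-SVP throughout. +1.5 kcal/mol: by so much this step's barrier moves from B3LYP-D3(BJ)/def2-SVP, 61.2 kcal/mol, to ωB97M-V/def2-TZVP, 62.7 kcal/mol. Among the 193 steps of its class computed alike the median move is +1.0 kcal/mol; between -0.5 kcal/mol and +3.1 kcal/mol lie eight of ten: this step lies inside that span. A median move of +1.0 kcal/mol is less than the scatter around it: the allowance counts for more than the median; take the barrier at B3LYP-D3(BJ)/def2-SVP of a next step computed alike and add the median of its class; the barrier at ωB97M-V/def2-TZVP should lie within 2.1 kcal/mol of that: in the class itself that held for eight of ten or more of the steps. This step's own barriers, 61.2 kcal/mol at B3LYP-D3(BJ)/def2-SVP and 62.7 kcal/mol at ωB97M-V/def2-TZVP, differ by 1.5 kcal/mol; the class's median added gives a sum of 62.2 kcal/mol, 0.5 kcal/mol away: within the allowance. This step belongs to the 193 steps counted.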